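At the reactant end of the path the ring and the alkene are two separate molecules, and the step is drawn as `C[c:1]1[n:5][cH:7][cH:10][n:2][n:4]1.CC(C)(C)[CH:8]=[CH2:3]>>CC(C)(C)[C@@H:8]1[C@H:10]2[CH:7]=[N:5][C@:1](C)([N:4]=[N:2]2)[CH2:3]1`. The step drawn here, read from left to right, is a Diels-Alder reaction of an azine with an alkene.

Take the ring first, `C[c:1]1[n:5][cH:7][cH:10][n:2][n:4]1`. It has six members, three of them nitrogens. C1 carries the methyl group and is bonded to N4 and N5. N4 is bonded to N2, N2 to C10, C10 to C7, and C7 back to N5. C1 and C10 therefore stand opposite each other across the ring. The alkene is `CC(C)(C)[CH:8]=[CH2:3]`, with the tert-butyl group on C8 and C3 as the methylene end.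

Now read across the arrow. C1 is joined to C3 and C10 to C8, so two bonds form and the old ring ends up bridged across C1 and C10 by the two alkene carbons. The drawn product is `CC(C)(C)[C@H:8]1[CH2:3][C@:1]2(C)[N:5]=[CH:7][C@H:10]1[N:2]=[N:4]2`. In it N4-N2 rises to a double bond, and N5-C7 rises to a double bond. C1-N5 drops to a single bond, N2-C10 drops to a single bond, and C3-C8 drops to a single bond. The methyl group stays on C1, and the tert-butyl group stays on C8.

To follow this step we need two yardsticks, one for energy and one for bonds. What follows is electronic energy at B3LYP-D3(BJ)/def2-SVP in the gas phase wherever nothing else is named, with each barrier counted from the complex of the two partners. Alongside that, by bond order is meant the Wiberg bond order in the IAO basis, by charge the IAO charge.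

The atoms to watch are C1 and C3 on one side, C10 and C8 on the other. 2% into the stretch of the path in which the bonds change, the electronic energy at B3LYP-D3(BJ)/def2-SVP in the gas phase stands at 10.8 kcal/mol above the complex of the two partners; C1-C3 is 2.59 Å long (bond order 0.06), C10-C8 is 2.69 Å long (0.05).

Where does the transition state lie? The transition state lies at 55% of the stretch of the path in which the bonds change.

How high is it? The calculation gives a barrier in electronic energy above the complex of the two partners at B3LYP-D3(BJ)/def2-SVP in the gas phase that comes to 24.6 kcal/mol, and beside it stands a barrier in electronic energy above the complex of the two partners at ωB97M-V/def2-TZVP//B3LYP-D3(BJ)/def2-SVP in the gas phase that comes to 25.8 kcal/mol.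

How far have the two forming bonds come at that point? The two forming bonds have made 44% of their change in bond order at the transition state, on average: by that measure (under 40% early, over 60% late) it is central; where it lies on the way, in per cent of the stretch, is another measure. The path runs in one stage.

Back to the atoms, then: C1 with its methyl group facing C3, and C10 facing C8 with its tert-butyl group. 96% into the stretch of the path in which the bonds change, the electronic energy at B3LYP-D3(BJ)/def2-SVP in the gas phase stands at 2.7 kcal/mol above the complex of the two partners; C1-C3 is 1.66 Å long (bond order 0.88), C10-C8 is 1.76 Å long (0.84).

Even so, the point at 96% of that stretch is not the path's end: its energy stands 9.5 kcal/mol above the minimum at the product end of the path. For the step as a whole the calculation finds a reaction energy in electronic energy between the minima at the two ends of the path at B3LYP-D3(BJ)/def2-SVP in the gas phase that comes to -6.8 kcal/mol. On the same geometries the more reliable ωB97M-V/def2-TZVP gives this step a reaction energy of -13.0 kcal/mol.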